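In `CC[CH2:7]/[C:10](C(F)(F)F)=[CH:1]\[CH:9]=[CH:11]/[CH:5]=[CH2:6]>>CC/[CH:7]=[C:10](C(F)(F)F)/[CH:1]=[CH:9]\[CH:11]=[CH:5]/[CH3:6]`, the bond to be made is H7-C6 and the bond to be broken is H7-C7. As drawn, from left to right, this step is a [1,7]-sigmatropic hydrogen shift. The reactant, `[CH2:6]=[CH:5]/[CH:11]=[CH:9]\[CH:1]=[C:10](/[CH2:7]CC)C(F)(F)F`, is a neutral, open-chain conjugated triene. Seven carbons form one unbranched run through the reacting part of the molecule: C7, C10, C1, C9, C11, C5, C6. At one end of this run stands C7, a methylene carbon that bears H7, a second hydrogen and an ethyl group, and it is joined to C10 by a single bond. C10 bears the trifluoromethyl group and no hydrogen. The three double bonds of the reactant are C10-C1, C9-C11 and C5-C6, with the single bonds C1-C9 and C11-C5 between them. C1, C9, C11 and C5 each bear one hydrogen, and C6, at the other end of the run, is a terminal methylene carbon with two hydrogens. As drawn, C7 and C9 stand cis across the C10-C1 double bond, and C1 and C5 stand cis across the C9-C11 double bond.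

In the same step as the transfer of H7, the bonds of the run all change: C7-C10, C1-C9 and C11-C5 each rise to a double bond, and C10-C1, C9-C11 and C5-C6 each drop to a single bond. New in the product, `[CH3:6]\[CH:5]=[CH:11]/[CH:9]=[CH:1]\[C:10](=[CH:7]\CC)C(F)(F)F`, is a methyl group at C6, which now holds the former H7. C7 now bears one hydrogen and the ethyl group, and the trifluoromethyl group on C10 now sits on the C7-C10 double bond. As drawn, the ethyl group stands trans to C1 across C7-C10, C10 and C11 stand cis across C1-C9, and C9 and C6 stand cis across C11-C5.

Counted from the reactant at its lowest located minimum; in this class one molecule passes through the saddle point; all at B3LYP-D3(BJ)/def2-SVP, geometries and harmonic frequencies too, as an ideal gas at 298.15 K and 1 atm. The Gibbs free energy of activation is the electronic barrier plus the changes in zero-point energy and thermal enthalpy, plus the entropy term, which is minus the temperature times the change in entropy. This reaction's barrier: 22.8 kcal/mol in electronic energy, 22.1 kcal/mol in free energy; the correction is -0.7 kcal/mol. Four in five of 333 counted reactions of the class show a correction from -1.4 kcal/mol to 0.0 kcal/mol, median -0.6 kcal/mol; here it lies inside that range. A margin of 0.8 kcal/mol around the electronic barrier less 0.6 kcal/mol took in at least four in five of these reactions: keep it for a further reaction. 22.8 kcal/mol less 0.6 kcal/mol leaves 22.2 kcal/mol; computed: 22.1 kcal/mol; the gap, 0.1 kcal/mol, lies inside the margin.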